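Start with what is drawn: `C[C:3](=O)[N:7](C)/[C:6](C)=[N:4]/c1ccco1>>C[C:3](=O)[N:4](c1ccco1)/[C:6](C)=[N:7]/C`. On the left, the acetyl carbon C3 sits on N7, which also bears a methyl group. C6 bears a methyl group of its own and links N7 by a single bond to N4 by a double bond. N4 bears the furyl ring. On the right, C3 sits on N4 and N7 keeps only its methyl group, so C3-N4 forms and C3-N7 breaks. N7-C6 rises to a double bond, and C6-N4 drops to a single bond. As drawn, from left to right, this step is a 1,3-shift of an acyl group between the two nitrogens of an amidine.

What would have to be known before trusting any number for this shift? First, what the structures alone promise. The forecaster pictured C3 bonded to both nitrogens at the saddle point. It reasoned that C3 would become roughly tetrahedral and give up its amide conjugation. The forecaster argued that the furyl group would make N4 a weaker nucleophile, and that this would push the barrier up. It also reasoned that the preorganized geometry would keep the barrier below that of an intermolecular transfer. The forecaster expected the product to be the less stable side. It reasoned that the furyl group would compete with the carbonyl for the lone pair on the amide nitrogen. It judged that the imine nitrogen would lose its conjugation with the ring. The step should therefore be mildly uphill.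

Now, how high is the saddle point, and in which currency? What follows is electronic energy at ωB97M-V/def2-TZVP on geometries from B3LYP-D3(BJ)/def2-SVP in the gas phase wherever nothing else is named, with each barrier counted from the reactant at its lowest located minimum. The calculation finds a 31.3 kcal/mol barrier in electronic energy above the reactant at its lowest located minimum at ωB97M-V/def2-TZVP//B3LYP-D3(BJ)/def2-SVP in the gas phase. The blind forecast of 30.0 kcal/mol for the barrier in electronic energy above the reactant at its lowest located minimum at ωB97M-V/def2-TZVP//B3LYP-D3(BJ)/def2-SVP in the gas phase came out 1.3 kcal/mol too low, which counts as a hit.

But what is that figure worth once the nuclei are allowed their vibrations? Zero-point motion yields a 29.3 kcal/mol barrier in electronic energy with zero-point energy above the reactant at its lowest located minimum at ωB97M-V/def2-TZVP//B3LYP-D3(BJ)/def2-SVP in the gas phase. The next quantity is the heat taken up at constant pressure in passing from the reactant to the saddle point. Its value here is a 29.4 kcal/mol barrier in enthalpy above the reactant at its lowest located minimum at ωB97M-V/def2-TZVP//B3LYP-D3(BJ)/def2-SVP in the gas phase.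

Free energy comes next, and here two choices have to be named. With every mode harmonic, the computed value is a 29.3 kcal/mol barrier in free energy (harmonic, 1 atm) above the reactant at its lowest located minimum at ωB97M-V/def2-TZVP//B3LYP-D3(BJ)/def2-SVP in the gas phase. Does the standard state matter? That choice gives a 29.3 kcal/mol barrier in free energy (harmonic, 1 M) above the reactant at its lowest located minimum at ωB97M-V/def2-TZVP//B3LYP-D3(BJ)/def2-SVP in the gas phase. And what of the low modes? Their treatment gives a 29.2 kcal/mol barrier in free energy (low modes after Grimme, 1 atm) above the reactant at its lowest located minimum at ωB97M-V/def2-TZVP//B3LYP-D3(BJ)/def2-SVP in the gas phase. Both choices made at once give a 29.2 kcal/mol barrier in free energy (low modes after Grimme, 1 M) above the reactant at its lowest located minimum at ωB97M-V/def2-TZVP//B3LYP-D3(BJ)/def2-SVP in the gas phase.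

Where does the step lead, and counted between which structures?

The step has a reaction energy in electronic energy between the minima at the two ends of the path at ωB97M-V/def2-TZVP//B3LYP-D3(BJ)/def2-SVP in the gas phase that comes to 3.4 kcal/mol. The same minima show a reaction energy in electronic energy between the minima at the two ends of the path at B3LYP-D3(BJ)/def2-SVP in the gas phase that comes to 6.9 kcal/mol. The separate molecules show a reaction energy in electronic energy between the separate, relaxed molecules of the two sides at ωB97M-V/def2-TZVP//B3LYP-D3(BJ)/def2-SVP in the gas phase that comes to 4.0 kcal/mol. The blind forecast of 3.0 kcal/mol for the reaction energy in electronic energy between the separate, relaxed molecules of the two sides at ωB97M-V/def2-TZVP//B3LYP-D3(BJ)/def2-SVP in the gas phase came out 1.0 kcal/mol too low, which counts as a hit.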